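Two bonds have to break in `O=[C:5]1[CH2:2][C:7](Br)=[CH:8][C@@H:1](c2ccccc2)[O:9]1>>O=[C:5]=[O:9].Br[C:7](=[CH2:2])/[CH:8]=[CH:1]/c1ccccc1`: C2-C5 and C1-O9. What are you looking at before anything is cut? Take the ring as drawn. It has six members, and going round it you meet O9, C5, C2, C7, C8 and C1, with C1 joined back to O9. C5 is the carbonyl carbon of a ring ester, bonded to O9 and to C2, a methylene carbon. C7 carries the bromine and stands in a double bond to C8. C1 carries the phenyl group and one hydrogen, and it is the one stereocentre of the ring.

Now cut C2-C5. What happens at C5? It has lost its carbon neighbour and keeps its two oxygens, the carbonyl oxygen and O9. Cut C1-O9 as well, and O9 is left bonded to C5 alone. O9-C5 rises to a double bond. That fragment leaves as carbon dioxide, `O=C=O`.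

What about the carbons left behind? You have a chain of four: C2, C7, C8 and C1. C2-C7 rises to a double bond, C8-C1 rises to a double bond, and C7-C8 drops to a single bond. The result is the diene `[CH2:2]=[C:7](Br)/[CH:8]=[CH:1]/c1ccccc1`, drawn with a trans double bond. Its methylene end is C2, the bromine stands on the inner carbon C7, and the phenyl group stands on C1 at the other end. C1 is a stereocentre no longer. Notice also that the drawn product holds no bond between atoms that were apart in the reactant: one ring opens into two molecules.

How high is the pass to all of this?

Each number in a solvent rests on single points at the gas-phase geometries, in electronic energy at B3LYP-D3(BJ)/def2-SVP, and is set against the gas phase; the barrier is counted from the minimum at the reactant end of the path; up to 0.5 kcal/mol counts as about the same. For this step the calculation finds a barrier of 30.2 kcal/mol in the gas phase. The conductor-like model lowers the barrier by 4.3 kcal/mol in acetonitrile and lowers it by 2.2 kcal/mol in toluene. SMD lowers the barrier by 3.0 kcal/mol in acetonitrile and lowers it by 1.4 kcal/mol in toluene. Between the conductor-like model and SMD the barrier differs most for acetonitrile: by 1.3 kcal/mol, SMD's being the higher. The charges are IAO charges. The labelled atoms are the ring carbons C1, C2, C5, C7 and C8 and the ring oxygen O9: C2-C5 and C1-O9 break, C2-C7, C8-C1 and O9-C5 each rise to a double bond, and C7-C8 drops to a single bond. At the transition state the labelled atoms bear about as much charge, signs aside, as at the reactant end of the path. Of every 100 steps computed alike whose labelled atoms bear about as much charge, signs aside, at the transition state, acetonitrile in the conductor-like model lowers the barrier in 51, leaves it about the same in 33 and raises it in 16: this step is one of the 51 with the lower barrier; in SMD acetonitrile lowers this step's barrier. On the same geometries the more reliable ωB97M-V/def2-TZVP gives this step a gas-phase barrier of 37.6 kcal/mol.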